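The ring of atoms in which the bonds change is where we start, and you find it in the reaction as drawn: `CO[c:3]1o[cH:6][cH:8][cH:1]1.CC/[CH:7]=[N:2]/C>>CC[C@H:7]1[C@:3]2(OC)O[C@@H:6]([CH:8]=[CH:1]2)[N:2]1C`. Walk round it with me. At the saddle point the reacting atoms form a ring of six, C3, C1, C8, C6, N2 and C7, and the shape of that transition state is endo. As drawn, from left to right, this step is a hetero-Diels-Alder reaction of a diene with a heterodienophile.

What do the labels tell you? In the diene `CO[c:3]1[cH:1][cH:8][cH:6]o1`, C3 carries the methoxy group, and the ring oxygen joins C3 to C6. In the heterodienophile `CC/[CH:7]=[N:2]/C`, C7 carries the ethyl group and N2 carries a methyl group. Which bonds are new? C3-C7 forms, and C6-N2 forms. What happens to the old ones? C7-N2 drops to a single bond, C3-C1 drops to a single bond, C8-C6 drops to a single bond, and C1-C8 rises to a double bond. In the product `CC[C@@H:7]1[N:2](C)[C@@H:6]2[CH:8]=[CH:1][C@@:3]1(OC)O2`, the ring oxygen bridges C3 and C6.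

Where do the structures come from? The saddle point and the minima on both sides were optimised at B3LYP-D3(BJ)/def2-SVP, and every other level here is a single point on those geometries. Now you can ask what is still open. How high is the barrier at each level, how far does the number shift from one level to the next, and what reaction energy comes with each?

Unless the sentence names something else, read every energy as electronic energy at B3LYP-D3(BJ)/def2-SVP in the gas phase and every barrier as measured from the separated molecules.

Let us take the shifts before the barriers themselves. What does B3LYP/6-31G(d) do? Set against B3LYP-D3(BJ)/def2-SVP, B3LYP/6-31G(d)//B3LYP-D3(BJ)/def2-SVP raises the barrier, counted from the separated molecules, by 8.3 kcal/mol; both barriers are in electronic energy in the gas phase. What does the dispersion term do? At B3LYP-D3(BJ)/def2-SVP, in electronic energy, the D3(BJ) dispersion term lowers the barrier, counted from the separated molecules, by 9.5 kcal/mol. And B3LYP-D3(BJ)/6-31G(d)? Set against B3LYP-D3(BJ)/def2-SVP, B3LYP-D3(BJ)/6-31G(d)//B3LYP-D3(BJ)/def2-SVP lowers the barrier, counted from the separated molecules, by 1.2 kcal/mol; both barriers are in electronic energy in the gas phase. Two levels remain. What of M06-2X/6-311+G(d,p)? Set against B3LYP-D3(BJ)/def2-SVP, M06-2X/6-311+G(d,p)//B3LYP-D3(BJ)/def2-SVP raises the barrier, counted from the separated molecules, by 1.2 kcal/mol; both barriers are in electronic energy in the gas phase. And ωB97X-D/6-311+G(d,p)? Set against B3LYP-D3(BJ)/def2-SVP, ωB97X-D/6-311+G(d,p)//B3LYP-D3(BJ)/def2-SVP raises the barrier, counted from the separated molecules, by 3.2 kcal/mol; both barriers are in electronic energy in the gas phase.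

Now the barriers themselves, with the geometries' own level at the head of the line. Level after level on the same structures (the saddle point and the minima on both sides, from B3LYP-D3(BJ)/def2-SVP), the barrier in electronic energy above the separated molecules in the gas phase reads 28.3 kcal/mol at B3LYP-D3(BJ)/def2-SVP, 36.6 kcal/mol at B3LYP/6-31G(d), 37.8 kcal/mol at B3LYP/def2-SVP, 27.1 kcal/mol at B3LYP-D3(BJ)/6-31G(d), 29.5 kcal/mol at M06-2X/6-311+G(d,p) and 31.5 kcal/mol at ωB97X-D/6-311+G(d,p).

What about the two ends of the step? Start again at the head of the line, where you find a reaction energy of -1.7 kcal/mol between the separate, relaxed molecules of the two sides, in electronic energy at B3LYP-D3(BJ)/def2-SVP in the gas phase. Next stands a reaction energy of 7.0 kcal/mol between the separate, relaxed molecules of the two sides, in electronic energy at B3LYP/6-31G(d)//B3LYP-D3(BJ)/def2-SVP in the gas phase. Then comes a reaction energy of 7.9 kcal/mol between the separate, relaxed molecules of the two sides, in electronic energy at B3LYP/def2-SVP//B3LYP-D3(BJ)/def2-SVP in the gas phase. You then meet a reaction energy of -2.7 kcal/mol between the separate, relaxed molecules of the two sides, in electronic energy at B3LYP-D3(BJ)/6-31G(d)//B3LYP-D3(BJ)/def2-SVP in the gas phase. The line closes with a reaction energy of -5.2 kcal/mol between the separate, relaxed molecules of the two sides, in electronic energy at M06-2X/6-311+G(d,p)//B3LYP-D3(BJ)/def2-SVP in the gas phase, and with a reaction energy of -5.2 kcal/mol between the separate, relaxed molecules of the two sides, in electronic energy at ωB97X-D/6-311+G(d,p)//B3LYP-D3(BJ)/def2-SVP in the gas phase.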